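Which bonds change in the reaction `CC(=O)[C:4]#[N+:2][O-:1].C[C:8]#[C:9]C(F)(F)F>>CC(=O)[c:4]1[n:2][o:1][c:9](C(F)(F)F)[c:8]1C`, and how high is its barrier in each setting of the calculation?

The left partner is a nitrile oxide. C4 carries an acetyl group, whose carbonyl carbon stands directly on C4, and from C4 the chain runs through N2 to O1. C4-N2 is drawn as a triple bond, N2 bears a formal plus charge and O1 bears a formal minus charge. The right partner is an alkyne with the triple bond C8-C9. C8 carries a methyl group, C9 carries a trifluoromethyl group, and neither of these two carbons bears a hydrogen. The three-atom chain therefore has its ends at O1 and C4, and the alkyne offers C8 and C9 to them.

The drawn product says which end meets which: C4 is bonded to C8, and O1 is bonded to C9. Two bonds form, C4-C8 and O1-C9, and they close a five-membered ring, an isoxazole, made of O1, N2, C4, C8 and C9. In that ring the acetyl group on C4 stands next to the methyl group on C8, and the trifluoromethyl group on C9 stands next to O1. C4-N2 drops to a double bond, and C8-C9 drops to a double bond as well. The formal charges of the left partner are gone in the product, and every atom of both partners is kept. On the way the step passes a saddle point, where the reacting atoms form a ring of five atoms. What remains is the height of that saddle point.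

Energies are electronic, at B3LYP-D3(BJ)/def2-SVP; the barrier is counted from the complex of the two partners; each number in a solvent rests on single points at the gas-phase geometries and is set against the gas phase; 0.5 kcal/mol or less counts as about the same. The two bonds to be made are C4-C8 and O1-C9. The calculation gives this step a barrier of 17.5 kcal/mol in the gas phase. The conductor-like model lowers the barrier by 0.2 kcal/mol in acetonitrile and lowers it by 0.1 kcal/mol in toluene: both count as about the same as in the gas phase. C8 keeps its methyl group and C9 keeps its trifluoromethyl group throughout the step. SMD lowers the barrier by 0.2 kcal/mol in acetonitrile and raises it by 0.3 kcal/mol in toluene: both count as about the same as in the gas phase. Which of the two continuum models is used, the conductor-like one or SMD, moves the barrier by no more than 0.5 kcal/mol for either solvent. C4 keeps its acetyl group throughout the step. Charges are IAO charges. The labelled atoms are O1, N2 and C4 of the nitrile oxide and C8 and C9 of the alkyne: C4-C8 and O1-C9 form, C4-N2 and C8-C9 drop to double bonds, and N2-O1 is drawn single on both sides. At the transition state the labelled atoms bear 0.29 e less charge, signs aside, than at the reactant end of the path. In every 100 steps computed alike whose labelled atoms bear over 0.10 e less charge, signs aside, at the transition state, acetonitrile in the conductor-like model lowers the barrier in 31, raises it in 34 and leaves it about the same in 35: this step belongs to the 35 with about the same barrier; in SMD acetonitrile leaves this step's barrier about the same.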